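Reaction to work through: `C/[N:7]=[N+:3](\C)[N-:9]c1cccc(Cl)c1.Cl[C:4]#[CH:6]>>C[N:7]1[N:3](C)[N:9](c2cccc(Cl)c2)[C:4](Cl)=[CH:6]1`.

N7-C6 and N9-C4 have to be made, and no bond is drawn as breaking outright; N7-N3 drops to a single bond and C6-C4 drops to a double bond. Now the two molecules. The nitrogen one is an open chain of three nitrogens, N7, N3 and N9, neutral overall: N7 is double-bonded to the middle atom N3, which carries the formal plus charge, and N3 is single-bonded to N9, which carries the formal minus charge. Methyl groups sit on N7 and N3. N9 carries a phenyl ring with a chlorine in the meta position. The other molecule is chloroacetylene, a terminal alkyne: C4 bears the chlorine and C6 bears the hydrogen. The product has one new five-membered ring of three nitrogens and two carbons, and the formal charges are gone: N3 now has three single bonds, and N7 and N9 each carry a new bond to carbon.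

This reaction's class has a card (the numbers of one class's reactions, counted together), which rests on 47 reactions of our own computing; each is, as drawn, a 1,3-dipolar cycloaddition of an azimine to an alkyne; all of them pair an azimine that bears methyl groups on its middle nitrogen and one end nitrogen and a group on the other, with a terminal alkyne; where a reaction has more than one path, the card counts the one that bonds the substituted carbon of the alkyne to the end nitrogen of the dipole that bears no methyl group; in all they have 15 to 19 non-hydrogen atoms. All energies here are electronic, at ωB97M-V/def2-TZVP//B3LYP-D3(BJ)/def2-SVP in the gas phase, and a barrier is measured from the separated molecules. Half of the card's barriers lie under 15.1 kcal/mol, half over it; the middle eight tenths reach from 11.3 kcal/mol to 17.7 kcal/mol. The card checks itself: one member is left out and estimated by the median of the rest, and so each in turn; the mean miss is 2.4 kcal/mol, and for 51% of the members the estimate comes within two kcal/mol. Estimated from the other members alone, this reaction's barrier is 15.2 kcal/mol. For this reaction the calculation gives a barrier of 13.2 kcal/mol. Held against the range that eight in ten of the card's barriers fill, this barrier lies inside it. The estimate stands 2.0 kcal/mol too high, which is about as large as the 2.4 kcal/mol that the card errs by on the mean. At the saddle point, N7-C6 measures 1.96 Å to 2.06 Å in eight of ten of the card's reactions, 2.01 Å by the card's estimate and 2.08 Å in the calculation; N9-C4 measures 2.24 Å to 2.46 Å in eight of ten of the card's reactions, 2.33 Å by the card's estimate and 2.24 Å in the calculation. Which of the two forming bonds is the longer, the estimate has right: N9-C4.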